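`C[C:6](C)([C:4]#N)[C:9]#[C:2][NH2:8]>>C[C:6](C)=[C:9]([C:4]#N)[C-:2]=[NH2+:8]` Of the two bonds that tie the cyano carbon to its old and its new neighbour, the one to the quaternary carbon and the one to the adjacent alkyne carbon, which has come furthest at the transition state? As drawn, the reactant is an alkyne with an amino group at one end and, at the other, a quaternary carbon that bears two methyl groups and a cyano group. In the product the cyano group sits on the neighbouring carbon: C4-C9 forms and C6-C4 breaks.

In the order reactant end of the path, transition state, product end, the bonds that change have these Wiberg orders (IAO basis, at B3LYP-D3(BJ)/def2-SVP): C4-C9 0.02, 0.81, 1.08; C6-C4 1.00, 0.51, 0.01; N8-C2 1.21, 1.50, 1.64; C9-C2 2.67, 1.59, 1.11; C6-C9 1.01, 1.15, 1.63. The cyano carbon C4, the quaternary carbon C6 and the alkyne carbon C9 make up a three-membered ring at the transition state, and among the bonds that form or break the one furthest along at the transition state is C4-C9, which forms, at 75% of its change in bond order; the one least far along is C6-C4, which breaks, at 49%. A synchronicity of 1 would mean that the bonds that form or break (C4-C9 and C6-C4) have all gone through the same share of their change in bond order at the transition state; it is 0.79, and the bonds that only change their order are not counted in it.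

The IAO charges on the labelled atoms, at B3LYP-D3(BJ)/def2-SVP, in e, again at the reactant end of the path, the transition state and the product end: N8 -0.47, -0.36, -0.33; C2 0.05, -0.04, -0.17; C9 -0.14, -0.17, -0.10; C4 0.13, 0.12, 0.10; C6 0.03, 0.13, 0.14. N8 is the nitrogen of the amino group at the outer end of the alkyne, drawn with a positive formal charge in the product, and C6 is the carbon that bears the two methyl groups. The calculation finds that on the way to the transition state N8 and C6 have become more positive by 0.11 e and 0.10 e: the two largest such shifts among the labelled atoms. The Wiberg orders of an atom's own changing bonds, summed at the reactant end of the path, then at the transition state, then at the product end: C6 (C6-C4 and C6-C9): 2.01, 1.66, 1.64, with a value at the transition state that is neither its lowest nor its highest by as much as 0.10. For the migration of the cyano group from C6 to C9 the computed path has a 62.0 kcal/mol barrier in electronic energy above the minimum at the reactant end of the path at ωB97M-V/def2-TZVP//B3LYP-D3(BJ)/def2-SVP in the gas phase.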